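Five atoms stand in the ring in which the bonds change, and the drawn reaction names them: `C=C/[CH:6]=[N+:9](/C)[CH2-:1].C1CC1[C:5]#[CH:4]>>C=C[C@H:6]1[N:9](C)[CH2:1][CH:4]=[C:5]1C1CC1`. C1, N9 and C6 belong to `C=C/[CH:6]=[N+:9](\[CH2-:1])C`, a chain in which N9 carries the positive formal charge and a methyl group, C1 is a methylene end with the negative formal charge, and C6 holds a hydrogen atom and a vinyl group. C1 and C6 are both joined to N9, which stands between them. C4 and C5 belong to `[CH:4]#[C:5]C1CC1`, where C5 bears the cyclopropyl group and C4 bears a hydrogen atom.

As drawn, from left to right, this step is a 1,3-dipolar cycloaddition of an azomethine ylide to an alkyne.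

Reading across the arrow, two bonds form: C6-C5 and C1-C4. C1 meets C4, and C6 meets C5. C6-N9 drops to a single bond. C5-C4 is drawn triple on the left and double on the right. The drawn product, `C=C[C@@H:6]1[C:5](C2CC2)=[CH:4][CH2:1][N:9]1C`, has a ring of five atoms and carries no formal charges. In it, C6 holds the vinyl group, N9 keeps its methyl group, C5 keeps the cyclopropyl group, and C4 keeps its hydrogen atom.

In what follows, barriers are counted from the complex of the two partners; unless something else is named they are given in electronic energy, in the gas phase, at B3LYP-D3(BJ)/def2-SVP. Throughout, the bond orders are of Wiberg's kind, in the IAO basis. The pairs of atoms to look at along the path are C6 with C5 and C1 with C4. 1% into the stretch of the path in which the bonds change, the electronic energy at B3LYP-D3(BJ)/def2-SVP in the gas phase stands at 2.9 kcal/mol above the complex of the two partners; C6-C5 is 2.90 Å long (bond order 0.05), C1-C4 is 2.67 Å long (0.08).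

Where on this path does the transition state lie? 25% of the stretch of the path in which the bonds change lies before the transition state.

How high is the transition state? The calculation finds a barrier of 5.7 kcal/mol at B3LYP-D3(BJ)/def2-SVP in the gas phase, in electronic energy, above the complex of the two partners. Right beside it stands a barrier of 7.4 kcal/mol at ωB97M-V/def2-TZVP//B3LYP-D3(BJ)/def2-SVP in the gas phase, in electronic energy, above the complex of the two partners.

How far have C6-C5 and C1-C4 changed in bond order at the transition state? At the transition state the two forming bonds stand, on average, at 21% of their change in bond order; under 40% counts as early and over 60% as late, so it is early; the per cent of the stretch measures something else, the place on the way. The path has a single stage.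

The same pairs of atoms, C6 with C5 and C1 with C4, are the ones to look at once more. 97% into the stretch of the path in which the bonds change, the electronic energy at B3LYP-D3(BJ)/def2-SVP in the gas phase stands at 53.2 kcal/mol below the complex of the two partners; C6-C5 is 1.67 Å long (bond order 0.89), C1-C4 is 1.54 Å long (0.99). The path goes on beyond the point at 97% of that stretch: the energy there is still 17.0 kcal/mol above the minimum at the product end of the path. For the whole step, the calculation gives a reaction energy of -70.2 kcal/mol at B3LYP-D3(BJ)/def2-SVP in the gas phase, in electronic energy, between the minima at the two ends of the path.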